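`C[C:1](=O)[CH2:3][C:6](=[O:9])[NH2:7]`

A: Begin with the ring in which the bonds change: at the saddle point the reacting atoms C1, C3, C6 and N7 form a ring of four atoms. The starting molecule is `C[C:1](=O)[CH2:3][C:6](=[O:9])[NH2:7]`. In it C3 is a methylene group that links the ketone carbon C1 to the amide carbon C6, and C6 carries N7 and O9.

B: Which bonds have to go, and which one is new?

A: C3-C1 breaks and C6-N7 breaks. C1-N7 forms. The amino group moves from one carbonyl carbon to the other, and C3-C6 rises to a double bond. What remains is `[O:9]=[C:6]=[CH2:3]` next to `C[C:1](=O)[NH2:7]`.

B: So one molecule falls into two pieces. Where do the geometries come from?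

A: The saddle point and the minima on both sides were optimised at B3LYP-D3(BJ)/def2-SVP. Each of the other levels is a single point on those geometries.

B: Then my questions are these. How high is the climb to that ring? And how much does the number move when the level changes? Give me the convention before any energy.

A: Here it is: unless something else is named, an energy here is an electronic energy at B3LYP-D3(BJ)/def2-SVP in the gas phase, and a barrier is counted from the minimum at the reactant end of the path.

B: Good. Now the barriers, the geometry's own level at the head of the row.

A: The calculation gives this much: on the geometries optimised at B3LYP-D3(BJ)/def2-SVP, the saddle point's and those of the minima on both sides, the barrier in electronic energy above the minimum at the reactant end of the path in the gas phase comes to 60.8 kcal/mol at B3LYP-D3(BJ)/def2-SVP, 62.4 kcal/mol at B3LYP/def2-SVP and 62.2 kcal/mol at M06-2X/def2-TZVP.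

B: And the other end of the path, where the two fragments lie?

A: For the geometry's own level the calculation gives a 25.7 kcal/mol reaction energy in electronic energy between the minima at the two ends of the path at B3LYP-D3(BJ)/def2-SVP in the gas phase. Next comes a 25.1 kcal/mol reaction energy in electronic energy between the minima at the two ends of the path at B3LYP/def2-SVP//B3LYP-D3(BJ)/def2-SVP in the gas phase. The third level yields a 23.2 kcal/mol reaction energy in electronic energy between the minima at the two ends of the path at M06-2X/def2-TZVP//B3LYP-D3(BJ)/def2-SVP in the gas phase.

B: Back to the barrier, then. Which way does each of the two single points shift it?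

A: Taking them in the same order, set against B3LYP-D3(BJ)/def2-SVP, B3LYP/def2-SVP//B3LYP-D3(BJ)/def2-SVP raises the barrier, counted from the minimum at the reactant end of the path, by 1.6 kcal/mol, both in electronic energy in the gas phase.

B: And the remaining one?

A: As for that level, set against B3LYP-D3(BJ)/def2-SVP, M06-2X/def2-TZVP//B3LYP-D3(BJ)/def2-SVP raises the barrier, counted from the minimum at the reactant end of the path, by 1.4 kcal/mol, both in electronic energy in the gas phase.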